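A: In `Fc1ccccc1[C@H:3]1[CH:8]=[CH:2][CH2:7][N:6]=[N:4]1`, C3 carries a fluorophenyl group, with the fluorine ortho to the ring bond, and one hydrogen. C3 is bonded to N4 on one side and to C8 on the other. C7 is a methylene group between C2 and N6. The ring has six atoms, with one double bond between N6 and N4 and another between C8 and C2.

B: Which bonds have to change to reach the products?

A: C3-N4 breaks, and C7-N6 breaks. C3-C8 rises to a double bond, C2-C7 rises to a double bond, and C8-C2 drops to a single bond. The N6-N4 unit leaves as `N#N`, and the carbon chain leaves as the diene `[CH2:7]=[CH:2]/[CH:8]=[CH:3]\c1ccccc1F`, with the fluorophenyl group on C3 and a methylene end at C7.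

B: The step drawn here, read from left to right, is a retro-Diels-Alder loss of dinitrogen from a 3,6-dihydropyridazine to a diene.

A: The saddle point and the minima on both sides were optimised at B3LYP-D3(BJ)/def2-SVP. Both M06-2X/def2-TZVP and ωB97X-D/def2-SVP enter as single points on those structures.

B: That leaves three questions. What does each of those two levels do to the barrier, how high is the barrier at each level, and what reaction energy belongs to each?

A: Barriers are counted from the reactant at its lowest located minimum; unless something else is named they are given in electronic energy, in the gas phase, at B3LYP-D3(BJ)/def2-SVP.

B: Take the two single-point levels in the order named. What does the first do to the barrier?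

A: Set against B3LYP-D3(BJ)/def2-SVP, M06-2X/def2-TZVP//B3LYP-D3(BJ)/def2-SVP raises the barrier, counted from the reactant at its lowest located minimum, by 3.4 kcal/mol, both in electronic energy in the gas phase.

B: And the second?

A: Set against B3LYP-D3(BJ)/def2-SVP, ωB97X-D/def2-SVP//B3LYP-D3(BJ)/def2-SVP raises the barrier, counted from the reactant at its lowest located minimum, by 6.4 kcal/mol, both in electronic energy in the gas phase.

B: Now the barriers themselves. How high is this one saddle point, level by level?

A: The barrier in electronic energy above the reactant at its lowest located minimum in the gas phase, always with the saddle point and the minima on both sides as optimised at B3LYP-D3(BJ)/def2-SVP, comes to 9.8 kcal/mol at B3LYP-D3(BJ)/def2-SVP, 13.2 kcal/mol at M06-2X/def2-TZVP and 16.3 kcal/mol at ωB97X-D/def2-SVP.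

B: Now the two sides of the step. What separates the ring from the free diene and dinitrogen?

A: The calculation has a -35.9 kcal/mol reaction energy in electronic energy between the separate, relaxed molecules of the two sides at B3LYP-D3(BJ)/def2-SVP in the gas phase. Next comes a -41.0 kcal/mol reaction energy in electronic energy between the separate, relaxed molecules of the two sides at M06-2X/def2-TZVP//B3LYP-D3(BJ)/def2-SVP in the gas phase. Then comes a -32.6 kcal/mol reaction energy in electronic energy between the separate, relaxed molecules of the two sides at ωB97X-D/def2-SVP//B3LYP-D3(BJ)/def2-SVP in the gas phase.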